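Which number is the barrier of this ring closure, when one saddle point can be quoted in so many ways?

Let us start with the bonds to be made and changed in `CCOC(=O)c1ccc(/[N:2]=[CH:4]/[C:5](C)=[N+:7]=[N-:1])cc1>>CCOC(=O)c1ccc(-[n:2]2[cH:4][c:5](C)[n:7][n:1]2)cc1`. N2-N1 forms, and no bond is marked as breaking. N2-C4 and C5-N7 drop to single bonds, and C4-C5 rises to a double bond. N2 carries the benzene ring with its ester group, C4 carries a hydrogen, and C5 carries the methyl group and the diazo unit, which ends in N1. The formal charges on N7 and N1 are gone in the product, which holds a five-membered ring. As drawn, from left to right, this step is a ring closure of an alpha-diazoimine to a 1,2,3-triazole.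

So your question divides in three. What kind of energy does a quoted barrier belong to? How does the number move from one kind to the next? And what becomes of it on the same geometries with another method?

We need a convention before any number: the level is ωB97M-V/def2-TZVP//B3LYP-D3(BJ)/def2-SVP in the gas phase and the energies are given in electronic energy, unless something else is named; a barrier is counted from the minimum at the reactant end of the path. We begin from the bare electronic energy, where the calculation finds a 9.0 kcal/mol barrier in electronic energy above the minimum at the reactant end of the path at ωB97M-V/def2-TZVP//B3LYP-D3(BJ)/def2-SVP in the gas phase. Zero-point energy comes next, and the step shows an 8.8 kcal/mol barrier in electronic energy with zero-point energy above the minimum at the reactant end of the path at ωB97M-V/def2-TZVP//B3LYP-D3(BJ)/def2-SVP in the gas phase. For enthalpy, the step carries an 8.2 kcal/mol barrier in enthalpy above the minimum at the reactant end of the path at ωB97M-V/def2-TZVP//B3LYP-D3(BJ)/def2-SVP in the gas phase.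

The free energy of activation is the free energy of the saddle point minus that of the reactant minimum, the quantity that transition state theory ties to the rate constant. The harmonic treatment brings a 10.2 kcal/mol barrier in free energy (harmonic, 1 atm) above the minimum at the reactant end of the path at ωB97M-V/def2-TZVP//B3LYP-D3(BJ)/def2-SVP in the gas phase. The treatment of low modes comes in next, giving a 9.7 kcal/mol barrier in free energy (low modes after Grimme, 1 atm) above the minimum at the reactant end of the path at ωB97M-V/def2-TZVP//B3LYP-D3(BJ)/def2-SVP in the gas phase. Then we change the standard state, and the harmonic treatment gives a 10.2 kcal/mol barrier in free energy (harmonic, 1 M) above the minimum at the reactant end of the path at ωB97M-V/def2-TZVP//B3LYP-D3(BJ)/def2-SVP in the gas phase. With the low modes treated as before, that standard state gives a 9.7 kcal/mol barrier in free energy (low modes after Grimme, 1 M) above the minimum at the reactant end of the path at ωB97M-V/def2-TZVP//B3LYP-D3(BJ)/def2-SVP in the gas phase.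

Now keep the structures and change the method. On the geometries optimised at B3LYP-D3(BJ)/def2-SVP, the saddle point's and those of the minima on both sides, the barrier in electronic energy above the minimum at the reactant end of the path in the gas phase comes to 6.7 kcal/mol at B3LYP-D3(BJ)/def2-SVP, 9.2 kcal/mol at ωB97X-D/6-311+G(d,p), 9.7 kcal/mol at ωB97X-D/def2-TZVP and 9.0 kcal/mol at ωB97M-V/def2-TZVP. Measured against the method that made the geometries, each of the two ωB97X-D calculations has its own shift. Going from B3LYP-D3(BJ)/def2-SVP to ωB97X-D/6-311+G(d,p)//B3LYP-D3(BJ)/def2-SVP, in electronic energy in the gas phase, raises the barrier, counted from the minimum at the reactant end of the path, by 2.4 kcal/mol. Going from B3LYP-D3(BJ)/def2-SVP to ωB97X-D/def2-TZVP//B3LYP-D3(BJ)/def2-SVP, in electronic energy in the gas phase, raises the barrier, counted from the minimum at the reactant end of the path, by 2.9 kcal/mol.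

Last, look at where the step leads. The ring closure has a reaction energy of -20.2 kcal/mol in electronic energy between the minima at the two ends of the path at B3LYP-D3(BJ)/def2-SVP in the gas phase. The step also has a reaction energy of -25.3 kcal/mol in electronic energy between the minima at the two ends of the path at ωB97M-V/def2-TZVP//B3LYP-D3(BJ)/def2-SVP in the gas phase.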